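`c1ccc([N+:4](=[CH2:5])[O-:8])cc1.C1CC1[CH:7]=[CH2:3]`

Five atoms make up the ring in which the bonds change: C5, N4, O8, C7 and C3. I start from the drawing: `c1ccc([N+:4](=[CH2:5])[O-:8])cc1.C1CC1[CH:7]=[CH2:3]>>c1ccc([N:4]2[CH2:5][CH2:3][C@H:7](C3CC3)[O:8]2)cc1`. The step drawn here, read from left to right, is a 1,3-dipolar cycloaddition of a nitrone to an alkene.

On the left sits `[CH2:5]=[N+:4]([O-:8])c1ccccc1`. Its N4 carries a phenyl ring, a formal plus charge and a double bond to the methylene carbon C5, and it is also joined to O8, which has a formal minus charge. The partner is `[CH2:3]=[CH:7]C1CC1`, a terminal alkene: C3 is the bare methylene end, and C7 is the carbon that carries the cyclopropyl ring. Two bonds form, C5-C3 and O8-C7. They tie the two molecules into a five-membered ring, with N4 and O8 still joined inside it, the phenyl ring still on N4 and the cyclopropyl ring still on C7. C5-N4 drops to a single bond. C3-C7 drops to a single bond. The formal charges on N4 and O8 are gone in `c1ccc(N2CC[C@H](C3CC3)O2)cc1`. The transition state studied here is the exo one, with cyclopropyl as the reference group.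

Now the energies and distances along the path. What follows is electronic energy at B3LYP-D3(BJ)/def2-SVP in the gas phase, with each barrier counted from the complex of the two partners, wherever nothing else is named. For the bonds, by bond order is meant the Wiberg bond order in the IAO basis. The two distances to watch are C5-C3 and O8-C7. In the calculation, 27% of the way along the stretch of the path in which the bonds change, the electronic energy at B3LYP-D3(BJ)/def2-SVP in the gas phase lies 8.2 kcal/mol above the complex of the two partners; C5-C3 measures 2.42 Å (bond order 0.18), O8-C7 measures 2.44 Å (0.13).

Now the saddle point of the ring of C5, N4, O8, C7 and C3. Where does the transition state lie? The transition state is reached at 43% of the stretch of the path in which the bonds change. How high does it stand? The calculation puts the climb at a 10.3 kcal/mol barrier in electronic energy above the complex of the two partners at B3LYP-D3(BJ)/def2-SVP in the gas phase. The second figure for the same saddle point is a 13.6 kcal/mol barrier in electronic energy above the complex of the two partners at ωB97M-V/def2-TZVP//B3LYP-D3(BJ)/def2-SVP in the gas phase. How far have the bond changes come there? Judged by how far the bond changes have come at the transition state, 33% on average (under 40% early, over 60% late), the transition state is early; the per cent of the stretch says where it lies on the way, which is another measure. Along the path the bonds change in one stage.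

The same two bonds, C5-C3 and O8-C7, are the ones to read again. Then, 73% of the way along the stretch of the path in which the bonds change, the electronic energy at B3LYP-D3(BJ)/def2-SVP in the gas phase lies 4.3 kcal/mol below the complex of the two partners; C5-C3 measures 1.69 Å (bond order 0.87), O8-C7 measures 2.01 Å (0.58). The path goes on beyond the point at 73% of that stretch: the energy there is still 25.6 kcal/mol above the minimum at the product end of the path. The calculation finds a -29.9 kcal/mol reaction energy in electronic energy between the minima at the two ends of the path at B3LYP-D3(BJ)/def2-SVP in the gas phase.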